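`CN(C)C(=O)c1ccc[c:3]([N+:8]#[C-:4])c1`

What happens at the reacting atoms of this substituted benzene, and what barrier does the calculation give for the step? As drawn, C3 is a carbon of a six-membered benzene ring; it carries N8 of an isocyano group, C4 is the terminal atom of that group, and the two ring neighbours of C3 each bear a hydrogen: `CN(C)C(=O)c1ccc[c:3]([N+:8]#[C-:4])c1>>CN(C)C(=O)c1ccc[c:3]([C:4]#[N:8])c1`. The step drawn here, read from left to right, is a rearrangement of an isocyanide to a nitrile.

The other substituent on the ring is a dimethylamide group, joined through its carbonyl carbon to the ring carbon meta to C3. One ring carbon bearing a hydrogen lies between the two substituted positions. The amide nitrogen carries two methyl groups, and the carbonyl oxygen is doubly bonded to the carbonyl carbon. This group and the four ring hydrogens appear unaltered on both sides of the arrow.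

In the reactant, N8 is bonded to C3 and by a triple bond to C4, and it carries a formal positive charge. C4 is bonded to N8 alone and carries a formal negative charge. Reactant and product hold the same atoms, and one molecule stands on each side of the arrow, with no second reagent drawn.

Two bonds change. C3-N8 breaks and C3-C4 forms. The carbon-nitrogen triple bond is drawn on both sides, and its two atoms remain bonded to each other. C3 keeps its two ring neighbours, and the meta relation of the two substituents is the same in both molecules.

What is new in the product is a cyano group on the ring: C3 now bears C4, C4 bears N8 as its terminal atom, and both formal charges are gone.

In this class one molecule passes through the saddle point; level, geometries and harmonic frequencies: B3LYP-D3(BJ)/def2-SVP; an ideal gas, 298.15 K, 1 atm; barriers count from the reactant at its lowest located minimum. A Gibbs free energy of activation adds to the electronic barrier the changes in zero-point energy, thermal enthalpy and, times minus the temperature, entropy. The barrier goes from 42.1 kcal/mol in electronic energy to 40.6 kcal/mol in free energy: by -1.5 kcal/mol. Over 192 counted reactions of the class: a median of -1.5 kcal/mol, -1.9 kcal/mol to -1.3 kcal/mol for four in five; here it lies inside that range. For a further reaction of the class: its electronic barrier less 1.5 kcal/mol, margin 0.4 kcal/mol: enough in at least four of five counted reactions. For this reaction the median correction gives 40.6 kcal/mol, the computed barrier 40.6 kcal/mol: a gap of 0.0 kcal/mol, inside the margin.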